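Notes on this step, structures first. The reactant `COC[CH:4]1[CH2:9][C:5](=O)[CH2:8]1` is a cyclobutanone: a four-membered carbon ring holding one ketone carbonyl. Going round the ring, the atoms run C4, C9, C5, C8 and back to C4. C5 is the carbonyl carbon. C9 and C8 are methylene carbons, one on each side of it. C4 is the ring atom with no bond to C5, and it carries one hydrogen and the methoxymethyl group, with one carbon between the ether oxygen and C4. So each methylene stands between the carbonyl carbon and the substituted carbon.

Now the bonds. C9-C4 and C8-C5 break. C9-C5 rises to a double bond, and C4-C8 rises to a double bond. The ring splits across, with C9 staying on C5 and C8 staying on C4. The products are the ketene `[CH2:9]=[C:5]=O` and the alkene `[CH2:8]=[CH:4]COC`. The carbonyl oxygen stays on C5, and the methoxymethyl group stays on C4.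

The step drawn here, read from left to right, is a [2+2] cycloreversion of a cyclobutanone to a ketene and an alkene.

What can be reasoned from these drawings alone? The forecaster pictured the reverse direction, with C5 attaching to the alkene and C9 closing the ring afterwards. It reasoned that the bond made at the end of that sequence should break at the start of this one, so C9-C4 should stretch ahead of C8-C5. The forecaster also argued that opening C9-C4 would place radical or zwitterionic character on C4 and on C9, and that opening C8-C5 would leave it on an acyl carbon and a primary carbon, a worse combination. The forecaster judged the step strongly uphill, with two ring bonds traded for one alkene pi bond and a cumulated ketene. The forecaster concluded that so uphill a step should have a late transition state. The forecaster inferred its figure for the barrier from the cost of undoing two carbon-carbon bonds. The forecaster argued that the two bonds would break at clearly different points along the path, so the motion should run in two stages through a single transition state.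

Now the path itself. Barriers are counted from the minimum at the reactant end of the path; unless something else is named they are given in electronic energy, in the gas phase, at B3LYP-D3(BJ)/def2-SVP. Bond orders are Wiberg bond orders in the IAO basis and charges are IAO charges.

What do the two breaking ring bonds look like on the way up? At 26% of the stretch of the path in which the bonds change the electronic energy at B3LYP-D3(BJ)/def2-SVP in the gas phase is 37.3 kcal/mol above the minimum at the reactant end of the path, with C9-C4 at 2.17 Å (bond order 0.68), C8-C5 at 1.55 Å (0.91).

Where does the top of the climb come? The transition state comes at 56% of the stretch of the path in which the bonds change. And what do the same two bonds look like there? At 56% of the stretch of the path in which the bonds change the electronic energy at B3LYP-D3(BJ)/def2-SVP in the gas phase is 46.1 kcal/mol above the minimum at the reactant end of the path, with C9-C4 at 2.58 Å (bond order 0.30), C8-C5 at 1.69 Å (0.67). The blind forecast that the transition state would be late does not hold: judged by how far the bond changes have come, the transition state is central.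

How high is that top? The calculation gives a 46.1 kcal/mol barrier in electronic energy above the minimum at the reactant end of the path at B3LYP-D3(BJ)/def2-SVP in the gas phase. Beside it stands a 51.1 kcal/mol barrier in electronic energy above the minimum at the reactant end of the path at ωB97M-V/def2-TZVP//B3LYP-D3(BJ)/def2-SVP in the gas phase. As for the height, the blind forecast of 58.0 kcal/mol for the barrier in electronic energy above the minimum at the reactant end of the path at B3LYP-D3(BJ)/def2-SVP in the gas phase came out 11.9 kcal/mol too high.

Next question: do the two bonds go together or one after the other? C9-C4 reaches half of its change at 42% of the stretch of the path in which the bonds change. C8-C5 reaches half of its change at 66% of that stretch. At the transition state, C8-C5 is less advanced than C9-C4. As to the sequence, the blind forecast that C9-C4 would change before C8-C5 along the path holds: along the path C8-C5 lags behind C9-C4. The forecast that the path would run in two stages does not hold: along the path the bonds change in one stage.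

What remains of C9-C4 and C8-C5 past the transition state? At 98% of the stretch of the path in which the bonds change the electronic energy at B3LYP-D3(BJ)/def2-SVP in the gas phase is 32.5 kcal/mol above the minimum at the reactant end of the path, with C9-C4 at 2.91 Å (bond order 0.02), C8-C5 at 2.42 Å (0.10).

At 98% of that stretch the path is not yet at its end: the energy there lies 9.8 kcal/mol above the minimum at the product end of the path. The calculation gives a 22.7 kcal/mol reaction energy in electronic energy between the minima at the two ends of the path at B3LYP-D3(BJ)/def2-SVP in the gas phase.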